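`[Pd+:4]<-1(<-[CH2:1]=[CH:6]1C#N)(<-[P:5](C)(C)C)([c:3]1cc(-n2nnnc2-c2ccc(c(c2)O)OC)cc(Br)c1OC)<-[P:2](C)(C)C>>[Pd+:4]<-1<-2(<-[P:2](C)(C)C)([C@H:6]([CH2:1][c:3]32[cH]1c(cc(c3OC)Br)-n1c(nnn1)-c1ccc(OC)c(O)c1)C#N)<-[P:5](C)(C)C`

Start at the far end of the drawing, at the benzene ring with its hydroxy and methoxy groups, cross the tetrazole ring, and reach the aryl ring that also carries bromine and a methoxy group. That ring is bonded to Pd4 through C3. Pd4 also holds the alkene C1-C6, with a cyano group on C6. The ligands of Pd4 at the start include two trimethylphosphine ligands. In kind, the step is an insertion of an alkene into a bond between cationic palladium and an aryl carbon. As drawn, C3-C1 forms, Pd4-C1 breaks and Pd4-C3 loosens. Behind both energies and geometries stands a neural network potential named OrbMol v2. The complex carries one positive charge in all, and the counterion was left out.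

The forecaster was given the structures, the type of step, the method and a remark on the start, and no number. The forecaster took the main cost to be sliding the aryl carbon onto C1 while Pd4 kept contact with C6. It reasoned that the filled ring electrons of the aryl group helped the carbon shift, and that the methoxy group beside C3 added some crowding against the neighbouring phosphine while its donated electrons made C3 a better group to move. The distant tetrazole, it thought, mattered little. The cyano group made the alkene a poor donor and a good acceptor, and it put the metal on C6, the carbon best able to bear it, while the open end C1 took the aryl group. Strongly donating phosphines made the cation less hungry for electrons, and P5 opposite the alkene loosened its hold, which led the forecaster to a middling barrier. It called the step clearly downhill, with a new sigma bond and a cyano-supported alkyl bond replacing a weakly held alkene and its pi bond, though with some strain left. It pictured an early to central saddle point, with the metal still holding C3.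

Now the calculation, starting with the bond that forms. C3-C1 is 2.62 Å in the starting form, 2.05 Å at the top of the barrier and 1.51 Å in the final form. The guess of 2.00 Å for C3-C1 in the transition structure was 0.05 Å too short. The metal's contact with the ring comes next. Pd4-C3 is 2.05 Å in the starting form and 2.14 Å at the top of the barrier. On Pd4-C3 at the saddle point the forecaster named 2.13 Å, which is 0.01 Å too short. At the top of the barrier Pd4-C1 is 2.36 Å; it is 2.41 Å in the starting form and 2.80 Å in the final form. C6-C1 is 1.36 Å in the starting form, 1.42 Å at the top of the barrier and 1.53 Å in the final form. Pd4-C6 runs from 2.15 Å at the top of the barrier to 2.09 Å in the final form. The phosphines carry the rest of the geometry. At the top of the barrier Pd4-P2 is 2.33 Å; it is 2.41 Å in the starting form and 2.25 Å in the final form. In the starting form Pd4-P5 is 2.31 Å, at the top of the barrier 2.34 Å, in the final form 2.39 Å. In the starting form the angle P2-Pd4-P5 is 95°, at the top of the barrier 96°, in the final form 97°. On Pd4, C3 lies opposite P2 at the start and C6 opposite P5 at the end; forms with the ligands rearranged were not computed. The ring that moved stays on Pd4 at the end, side-on through C3 and its neighbour.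

On to the energies. OrbMol v2 was fitted to ωB97M-V/def2-TZVPD, and a small network taught at that level on like steps corrected its electronic energies. At the start the alkene already lies near the plane of the other ligands, and the cost of turning it from an upright form is not counted. The scale is gas-phase electronic energy, from the starting minimum, unless noted. The step climbs over a barrier of 5.2 kcal/mol in electronic energy. The path began from a single starting conformer. For the barrier in electronic energy the guess was 16.0 kcal/mol, 10.8 kcal/mol too high. The same climb carries an activation barrier of 5.6 kcal/mol in free energy (298 K, one atmosphere, low modes after Grimme). The thermal terms stem from the uncorrected potential. Counted from the start, the final form is 25.0 kcal/mol lower in electronic energy. The forecast of -17.0 kcal/mol for the end minus the start in electronic energy came out 8.0 kcal/mol too high. In free energy at 298 K the end lies at -24.4 kcal/mol against the start. The final form sits behind 30.2 kcal/mol in electronic energy for the reverse step. The other steps of the cycle were not calculated.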